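Six reacting atoms form a ring at the transition state of `CCC[CH2:9][CH2:2][O:7][C:1](C)=[O:6]>>CCC[CH:9]=[CH2:2].C[C:1](=[O:7])[OH:6]`: H9, C9, C2, O7, C1 and O6. As drawn, from left to right, this step is an ester pyrolysis (syn elimination of an acid from a carboxylic or carbonic ester). What has to change inside that ring can be read from the two sides of the arrow. H9 leaves C9 for O6, so H9-C9 breaks and H9-O6 forms. C2-O7 breaks as well. C9-C2 rises to a double bond, O7-C1 rises to a double bond, and C1-O6 drops to a single bond.

All of this passes through one saddle point, yet a careful reader asks what "the barrier" of that saddle point is. What kind of energy is meant? From which zero is it counted? Does each choice move the figure, and in which direction? Nothing can be compared until a convention is named, and here it is this: unless something else is named, an energy here is an electronic energy at ωB97M-V/def2-TZVP on geometries from B3LYP-D3(BJ)/def2-SVP in the gas phase, and a barrier is counted from the reactant at its lowest located minimum. On that convention the saddle point stands at a 52.1 kcal/mol barrier in electronic energy above the reactant at its lowest located minimum at ωB97M-V/def2-TZVP//B3LYP-D3(BJ)/def2-SVP in the gas phase.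

That figure is the bare electronic energy of a structure with no vibrations at all. What does the zero-point energy do to it? The saddle point now stands at a 47.0 kcal/mol barrier in electronic energy with zero-point energy above the reactant at its lowest located minimum at ωB97M-V/def2-TZVP//B3LYP-D3(BJ)/def2-SVP in the gas phase. Enthalpy is the next kind to check, and the calculation arrives at a 47.2 kcal/mol barrier in enthalpy above the reactant at its lowest located minimum at ωB97M-V/def2-TZVP//B3LYP-D3(BJ)/def2-SVP in the gas phase. The free energy is what a sceptic asks for next, and it comes out as a 46.3 kcal/mol barrier in free energy (harmonic, 1 atm) above the reactant at its lowest located minimum at ωB97M-V/def2-TZVP//B3LYP-D3(BJ)/def2-SVP in the gas phase. How large is that step from the electronic figure when it is taken at the geometry level alone? Going from electronic energy to free energy (harmonic, 1 atm) at B3LYP-D3(BJ)/def2-SVP in the gas phase lowers the barrier, counted from the reactant at its lowest located minimum, by 5.8 kcal/mol.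

What of the low modes? Their separate treatment brings a 46.7 kcal/mol barrier in free energy (low modes after Grimme, 1 atm) above the reactant at its lowest located minimum at ωB97M-V/def2-TZVP//B3LYP-D3(BJ)/def2-SVP in the gas phase. One more convention remains to be examined. A standard state is the reference at which every species is taken to stand when a free energy is quoted: a fixed concentration for dissolved species, a fixed pressure for a gas. Changing that reference in the harmonic treatment brings a 46.3 kcal/mol barrier in free energy (harmonic, 1 M) above the reactant at its lowest located minimum at ωB97M-V/def2-TZVP//B3LYP-D3(BJ)/def2-SVP in the gas phase. With the low modes treated apart, the calculation arrives at a 46.7 kcal/mol barrier in free energy (low modes after Grimme, 1 M) above the reactant at its lowest located minimum at ωB97M-V/def2-TZVP//B3LYP-D3(BJ)/def2-SVP in the gas phase.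

The zero still needs a question of its own. The path of this step has a minimum at its own reactant end, and that minimum is a starting point too. From there the saddle point stands at a 50.4 kcal/mol barrier in electronic energy above the minimum at the reactant end of the path at ωB97M-V/def2-TZVP//B3LYP-D3(BJ)/def2-SVP in the gas phase.

Where does the step lead? The step ends with a 9.2 kcal/mol reaction energy in electronic energy between the minima at the two ends of the path at ωB97M-V/def2-TZVP//B3LYP-D3(BJ)/def2-SVP in the gas phase. It also carries a 9.9 kcal/mol reaction energy in electronic energy between the minima at the two ends of the path at B3LYP-D3(BJ)/def2-SVP in the gas phase.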